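Two bonds have to be made in `[CH:1]#[N+:7][CH2-:9].C/[CH:6]=[CH:4]/C=O>>C[C@@H:6]1[CH:1]=[N:7][CH2:9][C@H:4]1C=O`: C1-C6 and C9-C4. As drawn, from left to right, this step is a 1,3-dipolar cycloaddition of a nitrile ylide to an alkene. The ylide `[CH:1]#[N+:7][CH2-:9]` is a chain of three heavy atoms. C1 carries one hydrogen and is joined to N7 by a triple bond; N7 carries the formal positive charge; C9 is a methylene end with the formal negative charge, joined to N7 by a single bond. The alkene `C/[CH:6]=[CH:4]/C=O` has its double bond between C6 and C4. C6 bears a methyl group and one hydrogen, and C4 bears one hydrogen and the aldehyde group; as drawn, these two groups stand trans across the double bond. The two ends of the ylide are the atoms that meet the alkene: C1 meets C6, the carbon with the methyl group, and C9 meets C4, the carbon with the aldehyde group. C6-C4 drops to a single bond. The product `C[C@@H:6]1[CH:1]=[N:7][CH2:9][C@H:4]1C=O` is a neutral five-membered ring of C1, N7, C9, C4 and C6, with a double bond between C1 and N7 where the ylide had a triple bond. The formal charges are gone, C1 is now an imine carbon with one hydrogen, C6 and C4 are stereocentres with their configurations as drawn, and the aldehyde group stands on the ring as a substituent of C4. In the transition state of this step, the aldehyde's carbonyl group is s-trans to the reacting C6-C4 double bond.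

Geometries from B3LYP-D3(BJ)/def2-SVP; on them electronic energies in the gas phase, barriers from the complex of the two partners. From the separated molecules this step's barrier at B3LYP-D3(BJ)/def2-SVP reads 0.6 kcal/mol; they first bind to a complex 6.1 kcal/mol below them, and from that complex the barriers here are counted. One caution: in a basis of this size each partner borrows the other's basis functions once the two are close, which lowers the complex and the transition state by a few kcal/mol against the separated molecules (basis-set superposition). From B3LYP-D3(BJ)/def2-SVP to B3LYP-D3(BJ)/def2-TZVP this step's barrier goes from 6.7 kcal/mol to 7.0 kcal/mol: by +0.3 kcal/mol. Eight of ten of the 193 steps of its class computed alike show a move between -0.3 kcal/mol and +0.7 kcal/mol, with a median of +0.3 kcal/mol: this step lies inside that span. The class's median move, +0.3 kcal/mol, is small: what counts on a next step of this class computed alike is the allowance: the barrier at B3LYP-D3(BJ)/def2-SVP with the median added came within 0.6 kcal/mol of the barrier at B3LYP-D3(BJ)/def2-TZVP in eight of ten or more of these steps. On this step itself 6.7 kcal/mol with the median added gives 7.0 kcal/mol, 0.0 kcal/mol from the 7.0 kcal/mol at B3LYP-D3(BJ)/def2-TZVP: within that allowance; taken as it is, the barrier at B3LYP-D3(BJ)/def2-SVP misses that at B3LYP-D3(BJ)/def2-TZVP by 0.3 kcal/mol; this step is itself among the 193 steps counted.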